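`[CH:2]#[N+:9][CH2-:5].CC(=O)N(C)C[C:4]#[CH:6]>>CC(=O)N(C)C[C:4]1=[CH:6][CH2:5][N:9]=[CH:2]1`

`[CH:2]#[N+:9][CH2-:5].c1ccc(CC[C:4]#[CH:6])cc1>>c1ccc(CC[C:4]2=[CH:6][CH2:5][N:9]=[CH:2]2)cc1`

The two reactions shown share their class: either one, taken from left to right as drawn, is a 1,3-dipolar cycloaddition of a nitrile ylide to an alkyne.

Both members put the same nitrile ylide on the left-hand side, a three-atom chain of C2, N9 and C5 with a plus charge on N9 and a minus charge on C5. The other molecule in each is a terminal alkyne, with its triple bond between C4 and C6 and a hydrogen on C6. The right-hand side of each holds one molecule, built around a five-membered ring with one nitrogen in it. Two bonds are new there: C2-C4 and C5-C6. No bond is gone outright. C4-C6, triple on the left, is a double bond on the right. The triple bond from N9 to C2 is also a double bond on the right, and the formal charges are gone. The one changed group hangs on the alkyne side. In the acetyl(methyl)amino member, C4 carries a methylene, and that methylene carries the nitrogen of the acetyl(methyl)amino group. In the benzyl member, that methylene carries a benzyl group instead. On both sides of each reaction, the group sits on that methylene, one atom removed from C4, and on the right-hand side this chain is a substituent on the ring at C4.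

Either member's reaction energy is a difference between the separate, relaxed molecules of the two sides: right-hand side less left-hand side; a difference of 1.0 kcal/mol or less is too close to call; above that, the lower reaction energy is the more negative or less positive one; the structures of reactants and products were optimised once, at B3LYP-D3(BJ)/def2-SVP, and both levels use them; the reaction energies compared are electronic ones, for the gas phase.

The reaction energies at M06-2X/def2-TZVP are -92.8 kcal/mol (the acetyl(methyl)amino member) and -91.0 kcal/mol (the benzyl member): a difference of 1.8 kcal/mol, and the acetyl(methyl)amino member lies lower.

At ωB97M-V/def2-TZVP the reaction energy of the acetyl(methyl)amino member is -97.1 kcal/mol and that of the benzyl member -95.5 kcal/mol: the acetyl(methyl)amino member is lower in reaction energy by 1.6 kcal/mol.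

Run the benzyl member's reaction forwards and the acetyl(methyl)amino member's backwards, on paper: the energy of that exchange is the benzyl member's reaction energy less the acetyl(methyl)amino member's.

The shifts from M06-2X/def2-TZVP to ωB97M-V/def2-TZVP are -4.3 kcal/mol (the acetyl(methyl)amino member) and -4.5 kcal/mol (the benzyl member): the difference goes from +1.8 kcal/mol to +1.6 kcal/mol, a change of 0.2 kcal/mol.

The count for this class covers 175 pairs built from 187 reactions: the median sizes are 4.8 kcal/mol for the shift of a reaction energy and 0.3 kcal/mol for the change of a difference; in eight pairs out of ten the change stays at 0.5 kcal/mol or less; ranking is possible at M06-2X/def2-TZVP for 96 pairs: at ωB97M-V/def2-TZVP the ranking comes out the same in 85, opposite in none, too close to call in 11; this pair was itself counted.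

Looking ahead to the next pair of this class, take the difference as it stands at M06-2X/def2-TZVP and use that value at ωB97M-V/def2-TZVP: eight pairs out of ten stay within 0.5 kcal/mol; in 85 of the 96 ranked pairs the lower member stays the same; single reaction energies are shifted at least twice as much, 4.8 kcal/mol against 0.3 kcal/mol in the median; the counts compare one setting with the other and give no verdict on either level.

Carried over unchanged, this pair's difference would be off by 0.2 kcal/mol, within the 0.5 kcal/mol allowed; the ranking is the same both times: the acetyl(methyl)amino member lies lower at M06-2X/def2-TZVP and at ωB97M-V/def2-TZVP.

How often such an estimate holds was counted on some computed cases of the class; for further cases it may hold less often.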